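`O=[C:5]1[O:9][CH2:6][C@@:2]12CO2`

A carbonyl oxygen sits on C5, two hydrogens sit on C6, and C2 carries the carbon and the oxygen of an oxirane ring: these are the groups at the reacting atoms of `O=[C:5]1[O:9][CH2:6][C@@:2]12CO2>>O=[C:5]=[C:2]1CO1.[O:9]=[CH2:6]`. Sorted by what happens to the bonds, this step stands with steps that start from one molecule, from two public data sets, recomputed alike, in which likewise a carbon-carbon bond breaks, a carbon-oxygen bond breaks, a carbon-carbon single bond becomes a double bond and a carbon-oxygen single bond becomes a double bond. Of a structure only the changing bonds, and which of them have an atom in common, decide on membership; 9 non-hydrogen atoms is the largest member's size.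

What is the reactant? It is a spiro compound, and C2 is the atom that its two rings share. One ring is the oxirane, with three atoms. The other is a lactone with four atoms: C5 is bonded to O9, O9 to C6, C6 to C2, and C2 back to C5.

Which bonds change? C6-C2 breaks, and C5-O9 breaks. These two bonds share no atom, so the lactone ring comes apart into two molecules. C5-C2 rises to a double bond, and O9-C6 rises to a double bond. At the saddle point, C2, C5, O9 and C6 form a ring of four atoms.

What is new in the products? One is the ketene `O=[C:5]=[C:2]1CO1`: C5 now bears two double bonds, and C2 bears its double bond alongside the two oxirane atoms. The other is formaldehyde, `[O:9]=[CH2:6]`: O9 is now bonded to C6 alone, as its carbonyl oxygen.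

Gas phase, electronic energies, barriers from the minimum at the reactant end of the path; the geometries come from B3LYP-D3(BJ)/def2-SVP. This step's barrier reads 62.0 kcal/mol at B3LYP-D3(BJ)/def2-SVP and 66.8 kcal/mol at ωB97M-V/def2-TZVP, a move by +4.8 kcal/mol. The class's own record, 99 steps computed alike: a median move of +3.8 kcal/mol, eight of ten from +1.7 kcal/mol to +5.4 kcal/mol: this step lies inside that span. What to allow for on a next step of this class computed alike: 2.1 kcal/mol around the barrier at B3LYP-D3(BJ)/def2-SVP with the class's median added, as in eight of ten or more of these steps. This step's own barriers, 62.0 kcal/mol at B3LYP-D3(BJ)/def2-SVP and 66.8 kcal/mol at ωB97M-V/def2-TZVP, differ by 4.8 kcal/mol; the sum with the median, 65.8 kcal/mol, is 1.0 kcal/mol off, within the allowance. This step belongs to the 99 steps counted.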